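`C[Si](C)(C)[N:1]=[N+:2]=[N-:3].C[CH:5]=[CH2:7]`

Which bonds have to be made and broken at N1, N3, C5 and C7 in this reaction: `C[Si](C)(C)[N:1]=[N+:2]=[N-:3].C[CH:5]=[CH2:7]>>C[Si](C)(C)[N:1]1[N:2]=[N:3][C@@H:5](C)[CH2:7]1`?

The step drawn here, read from left to right, is a 1,3-dipolar cycloaddition of an azide to an alkene.

New on the product side are N1-C7 and N3-C5. C5-C7 drops to a single bond, and N1-N2 drops to a single bond. No bond is drawn as gone on the product side.

What are the two molecules on the left? The azide is trimethylsilyl azide, `C[Si](C)(C)[N:1]=[N+:2]=[N-:3]`. Its silicon carries three methyl groups and N1, and the chain runs from N1 through N2 to N3, with double bonds drawn along it. N2 bears a formal positive charge and N3 a formal negative charge. The alkene is propene, `[CH2:7]=[CH:5]C`, in which C5 carries a methyl group and a hydrogen, and C7 is the methylene end.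

What stands on the right? The product, `C[C@H:5]1[CH2:7][N:1]([Si](C)(C)C)[N:2]=[N:3]1`, is a single molecule with a ring of five atoms, three nitrogens and two carbons, and the one double bond of that ring joins N2 and N3. It is drawn with no formal charges.

What sits at the atoms of the new bonds? N1 carries the trimethylsilyl group, C5 the methyl group and a hydrogen, and C7 two hydrogens. C5 is a stereocentre, drawn in one configuration.

Electronic energies in the gas phase are used throughout; by reaction energy is meant the difference between the separate, relaxed molecules of the two sides; the two levels differ in how the energy is computed, not in the structures: the geometries are those of B3LYP-D3(BJ)/def2-SVP. At B3LYP-D3(BJ)/def2-SVP this step's reaction energy is -21.2 kcal/mol; at B3LYP-D3(BJ)/def2-TZVP it is -14.9 kcal/mol, a shift of +6.3 kcal/mol. Over 636 counted steps of this class, the shift has its median at +6.8 kcal/mol; +6.1 kcal/mol to +8.1 kcal/mol holds eight of ten; among those counted, this step lies inside that span. For a further step in this class, the class's rule gives that step's reaction energy at B3LYP-D3(BJ)/def2-TZVP as the one at B3LYP-D3(BJ)/def2-SVP plus 6.8 kcal/mol, with a margin of 1.3 kcal/mol, that span's farthest reach from its median; it is the shift's spread that the margin measures: how near either level comes to the true value is another matter. Worked on this step, -21.2 kcal/mol plus 6.8 kcal/mol makes -14.4 kcal/mol; the calculation at B3LYP-D3(BJ)/def2-TZVP has -14.9 kcal/mol; the two values lie 0.5 kcal/mol apart, inside the margin.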